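Let us write the step on the board: `COC(=O)[CH:2]=[N+:4]=[N-:3].C[C:1]#[C:7]CO>>COC(=O)[C@@H:2]1[N:4]=[N:3][C:7](CO)=[C:1]1C`. C2 carries a hydrogen and the ester group and is bonded to N4, with N3 at the end of that chain. In the other molecule, C1 carries a methyl group, C7 carries the hydroxymethyl group, and a triple bond joins the two carbons. The step drawn here, read from left to right, is a 1,3-dipolar cycloaddition of a diazo compound to an alkyne. C2-C1 forms and N3-C7 forms, so a five-membered ring closes through C2, N4, N3, C7 and C1 in the product. C2-N4 drops to a single bond, and C1-C7 drops from a triple to a double bond.

In the optimised saddle point the reacting atoms form a ring of five atoms, and the non-reacting carbonyl group on C2 is s-trans. The saddle point and the minima on both sides are optimised at B3LYP-D3(BJ)/def2-SVP, and every other level we discuss is a single point on those geometries. How high is the barrier, what is the reaction energy, and how far do these numbers differ from level to level?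

To begin with, here the level is B3LYP-D3(BJ)/def2-SVP in the gas phase, energies are told in electronic energy and a barrier is measured from the separated molecules, save where something else is named. For this step the calculation gives a 15.1 kcal/mol barrier at B3LYP-D3(BJ)/def2-SVP in the gas phase, in electronic energy, above the separated molecules. Across the whole step we have a -47.0 kcal/mol reaction energy at B3LYP-D3(BJ)/def2-SVP in the gas phase, in electronic energy, between the separate, relaxed molecules of the two sides.

Now we change the basis set and leave everything else in the level's name alone. What do we have for the step now? The saddle point comes out with a 13.6 kcal/mol barrier at B3LYP-D3(BJ)/6-31G(d)//B3LYP-D3(BJ)/def2-SVP in the gas phase, in electronic energy, above the separated molecules. In electronic energy in the gas phase, the change from B3LYP-D3(BJ)/def2-SVP to B3LYP-D3(BJ)/6-31G(d)//B3LYP-D3(BJ)/def2-SVP lowers the barrier, counted from the separated molecules, by 1.5 kcal/mol. The two ends of the step stand apart by a -50.4 kcal/mol reaction energy at B3LYP-D3(BJ)/6-31G(d)//B3LYP-D3(BJ)/def2-SVP in the gas phase, in electronic energy, between the separate, relaxed molecules of the two sides.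

Next we take the dispersion term out of the level and return to the basis set of the geometry's own level. For this step we now write down a 22.8 kcal/mol barrier at B3LYP/def2-SVP//B3LYP-D3(BJ)/def2-SVP in the gas phase, in electronic energy, above the separated molecules. In electronic energy in the gas phase, the change from B3LYP-D3(BJ)/def2-SVP to B3LYP/def2-SVP//B3LYP-D3(BJ)/def2-SVP raises the barrier, counted from the separated molecules, by 7.7 kcal/mol. Beside it on the board goes a -39.7 kcal/mol reaction energy at B3LYP/def2-SVP//B3LYP-D3(BJ)/def2-SVP in the gas phase, in electronic energy, between the separate, relaxed molecules of the two sides.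

With the dispersion term still out, we change the basis set once more. The saddle point now stands at a 21.4 kcal/mol barrier at B3LYP/6-31G(d)//B3LYP-D3(BJ)/def2-SVP in the gas phase, in electronic energy, above the separated molecules. In electronic energy in the gas phase, the change from B3LYP-D3(BJ)/def2-SVP to B3LYP/6-31G(d)//B3LYP-D3(BJ)/def2-SVP raises the barrier, counted from the separated molecules, by 6.3 kcal/mol. For the ends of the step we write a -43.1 kcal/mol reaction energy at B3LYP/6-31G(d)//B3LYP-D3(BJ)/def2-SVP in the gas phase, in electronic energy, between the separate, relaxed molecules of the two sides.

Two levels remain on our list, each with its own basis set. What do they give for this saddle point? The first of them has a 22.3 kcal/mol barrier at M06-2X/def2-TZVP//B3LYP-D3(BJ)/def2-SVP in the gas phase, in electronic energy, above the separated molecules. In electronic energy in the gas phase, the change from B3LYP-D3(BJ)/def2-SVP to M06-2X/def2-TZVP//B3LYP-D3(BJ)/def2-SVP raises the barrier, counted from the separated molecules, by 7.2 kcal/mol. Its figure for the whole step is a -43.7 kcal/mol reaction energy at M06-2X/def2-TZVP//B3LYP-D3(BJ)/def2-SVP in the gas phase, in electronic energy, between the separate, relaxed molecules of the two sides.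

The second of them has a 20.7 kcal/mol barrier at ωB97X-D/6-311+G(d,p)//B3LYP-D3(BJ)/def2-SVP in the gas phase, in electronic energy, above the separated molecules. For the whole step it has a -49.6 kcal/mol reaction energy at ωB97X-D/6-311+G(d,p)//B3LYP-D3(BJ)/def2-SVP in the gas phase, in electronic energy, between the separate, relaxed molecules of the two sides. Against the geometry's own level, in electronic energy in the gas phase, the change from B3LYP-D3(BJ)/def2-SVP to ωB97X-D/6-311+G(d,p)//B3LYP-D3(BJ)/def2-SVP raises the barrier, counted from the separated molecules, by 5.6 kcal/mol.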